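Student: Here is the step, `c1coc([C:2]2=[CH:8][C@H:9]([B:7]3OCCO3)[CH:5]=[CH:6]2)c1>>c1coc([C:2]2=[CH:6][C@@H:5]([B:7]3OCCO3)[CH:9]=[CH:8]2)c1`. How high is its barrier, and how much does that number depend on the level of theory?

Tutor: Start with the bonds. B7-C9 has to break and B7-C5 has to form. Now read the labels in the drawing. The left side has the boron atom on C9, and the right side has it on C5. C9 and C5 are neighbours in one five-membered carbon ring, made of C2, C8, C9, C5 and C6. The boron atom keeps its own five-membered ring with two oxygens, and the furan ring stays on C2. On the left, the carbon ring holds its double bonds at C2-C8 and C5-C6. So C2-C8 drops to a single bond and C5-C6 drops to a single bond, while C9-C8 rises to a double bond and C6-C2 rises to a double bond. The step drawn here, read from left to right, is a [1,5]-sigmatropic shift of a boryl group around a cyclopentadiene ring. The two sides of this step are mirror images of one molecule, which a drawing without stereo marks does not show: the step is degenerate.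

To put a height on this step, we need the saddle point between the two sides. The saddle point and the minima on both sides were optimised at B3LYP-D3(BJ)/def2-SVP, and those geometries were then kept for single points at M06-2X/def2-TZVP and ωB97M-V/def2-TZVP. Two questions are open. What does going from the geometry's own level to M06-2X/def2-TZVP do to the barrier? And what does going to ωB97M-V/def2-TZVP do to it?

Before any number, a word on how the energies are counted: unless something else is named, an energy here is an electronic energy at B3LYP-D3(BJ)/def2-SVP in the gas phase and a barrier is counted from the reactant at its lowest located minimum. Take the shifts in the order of those two questions. With B3LYP-D3(BJ)/def2-SVP as the reference, M06-2X/def2-TZVP//B3LYP-D3(BJ)/def2-SVP gives a barrier, counted from the reactant at its lowest located minimum, that is 1.2 kcal/mol lower, in electronic energy in the gas phase. Now the second of the single-point levels. With B3LYP-D3(BJ)/def2-SVP as the reference, ωB97M-V/def2-TZVP//B3LYP-D3(BJ)/def2-SVP moves the barrier, counted from the reactant at its lowest located minimum, by no more than 0.1 kcal/mol, in electronic energy in the gas phase: the two values count as about the same.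

Those are differences, and you asked for a height as well. What are the barriers themselves? With the saddle point and the minima on both sides kept as optimised at B3LYP-D3(BJ)/def2-SVP, the barrier in electronic energy above the reactant at its lowest located minimum in the gas phase comes to 14.2 kcal/mol at B3LYP-D3(BJ)/def2-SVP, 13.0 kcal/mol at M06-2X/def2-TZVP and 14.3 kcal/mol at ωB97M-V/def2-TZVP.

That leaves the two ends of the step, taken in the same order. What energy separates them? The calculation arrives at a 0.0 kcal/mol reaction energy in electronic energy between the reactant and the product, each at its lowest located minimum at B3LYP-D3(BJ)/def2-SVP in the gas phase. Next comes a 0.0 kcal/mol reaction energy in electronic energy between the reactant and the product, each at its lowest located minimum at M06-2X/def2-TZVP//B3LYP-D3(BJ)/def2-SVP in the gas phase. The last single points give a 0.0 kcal/mol reaction energy in electronic energy between the reactant and the product, each at its lowest located minimum at ωB97M-V/def2-TZVP//B3LYP-D3(BJ)/def2-SVP in the gas phase.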